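Let us start with what is drawn. The first molecule, `[cH:8]1[cH:2][cH:5]o[cH:3]1`, is a five-membered ring with one oxygen, and that oxygen sits between C5 and C3, the two carbons that will react. The second, `C/[CH:4]=[CH:9]/C=[O+]\[B-](F)(F)F`, carries a methyl group on C4 and, on C9, the carbon of a carbon-oxygen double bond whose oxygen holds the trifluoroborane unit. In the product `C[C@H:4]1[C@H:9](/C=[O+]\[B-](F)(F)F)[C@@H:5]2[CH:2]=[CH:8][C@H:3]1O2` two new bonds are drawn: C5-C9 forms and C3-C4 forms. C2-C8 rises to a double bond, and C9-C4 drops to a single bond. The reacting atoms make a ring of six atoms at the transition state, which is endo, with the carbonyl group s-trans to the reacting C9-C4 double bond and with boron syn.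

How high is the barrier of this step, and which number do we mean when we say that? We fix a convention: the level is ωB97M-V/def2-TZVP//B3LYP-D3(BJ)/def2-SVP in the gas phase and the energies are given in electronic energy, unless something else is named; a barrier is counted from the separated molecules. On that footing the saddle point has an 11.7 kcal/mol barrier in electronic energy above the separated molecules at ωB97M-V/def2-TZVP//B3LYP-D3(BJ)/def2-SVP in the gas phase.

Now we walk through the kinds of energy. With vibrations at their ground level we get a 13.8 kcal/mol barrier in electronic energy with zero-point energy above the separated molecules at ωB97M-V/def2-TZVP//B3LYP-D3(BJ)/def2-SVP in the gas phase. Next is the enthalpy of activation. It is the difference in heat content between the transition state and the starting point, thermal terms included. Here it comes out as a 12.8 kcal/mol barrier in enthalpy above the separated molecules at ωB97M-V/def2-TZVP//B3LYP-D3(BJ)/def2-SVP in the gas phase. What does the free energy do? As for the shift, going from electronic energy to free energy (harmonic, 1 atm) at B3LYP-D3(BJ)/def2-SVP in the gas phase raises the barrier, counted from the separated molecules, by 15.7 kcal/mol. The resulting number is a 27.4 kcal/mol barrier in free energy (harmonic, 1 atm) above the separated molecules at ωB97M-V/def2-TZVP//B3LYP-D3(BJ)/def2-SVP in the gas phase. Treating the low modes differently, we write down a 27.7 kcal/mol barrier in free energy (low modes after Grimme, 1 atm) above the separated molecules at ωB97M-V/def2-TZVP//B3LYP-D3(BJ)/def2-SVP in the gas phase. Changing the standard state of the harmonic value, we have a 25.5 kcal/mol barrier in free energy (harmonic, 1 M) above the separated molecules at ωB97M-V/def2-TZVP//B3LYP-D3(BJ)/def2-SVP in the gas phase.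

From where do we count? The two partners form a complex ahead of the saddle point, and that is a second zero. Counting from it, the calculation finds a 19.1 kcal/mol barrier in electronic energy above the complex of the two partners at ωB97M-V/def2-TZVP//B3LYP-D3(BJ)/def2-SVP in the gas phase. In free energy the same zero leads to a 22.8 kcal/mol barrier in free energy (harmonic, 1 M) above the complex of the two partners at ωB97M-V/def2-TZVP//B3LYP-D3(BJ)/def2-SVP in the gas phase. How far apart do the two zeros lie at the level of the geometry? There, counted from the complex of the two partners the barrier in electronic energy at B3LYP-D3(BJ)/def2-SVP in the gas phase is 10.3 kcal/mol higher than counted from the separated molecules. One caution: in a basis of this size each partner borrows the other's basis functions once the two are close, which lowers the complex and the transition state by a few kcal/mol against the separated molecules (basis-set superposition).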